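A: Read this drawing with me from the ethyl end: `[c:6]1([NH:5]C(CC)(C)C)[c:4](c(=O)c1=O)[N:7]([C:8](=[O:2])[CH2:3]CC)[CH2:1]c1c(cc(cc1C)Cl)Cl`.

B: That ethyl sits on a carbon with two methyl groups, and that carbon holds the nitrogen bearing H5. This nitrogen joins C6 of a square ring with two ketone oxygens, and C6 has C4 as its ring neighbour.

A: C4 holds N7. Besides C4, N7 carries C1, a methylene on a benzene ring with one methyl and two chlorines, and C8, which bears O2 and starts a chain through C3 that ends in an ethyl.

B: The moving part is C8-N7, and every bond drawn at the start stands at the end. The motion is a rotation around the bond from carbon to nitrogen of an amide.

A: The side of O2 is held by C4 in the starting form and by C1 in the final form.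

B: Both energies and geometries stem from OrbMol v2, a neural network potential.

A: Before any result, the forecaster had only this drawing and the axis.

B: The forecaster saw the square ring at C4 pulling on the nitrogen lone pair, much as a second acyl group does in an imide, and judged the amide link weakened. The intrinsic barrier was placed beneath that of a simple dialkyl amide. The benzyl group on C1 and the chain at C3 seemed to crowd the starting form and trim the barrier a little further. Against that, the forecaster counted the contact of H5 with O2, stretched by the wide outer angles of the small ring yet still worth real energy in the gas phase, and reasoned that its loss on turning would add to the climb. With C1 beside O2 and the ring turned away from the carbonyl, the end seemed to recover part of that energy, though not all, and was placed moderately uphill. At the saddle, the forecaster pictured the lone pair leaving the carbonyl and the axis stretching.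

A: Now the calculation. The scale is gas-phase electronic energy, from the starting minimum. It gives a barrier of 14.7 kcal/mol. The barrier rests on a single starting conformer.

B: The guess for the barrier, 13.0 kcal/mol, lay 1.7 kcal/mol too low. Counted from the start, the final form is 8.1 kcal/mol higher, and that form keeps a return barrier of 6.6 kcal/mol. The guess of 3.0 kcal/mol for the end minus the start came out 5.1 kcal/mol too low.

A: Take the atoms at the axis first. In the starting form C8-N7 is 1.38 Å, at the top of the barrier 1.45 Å, in the final form 1.39 Å. For the axis at the transition state the guess, 1.45 Å, equals what was computed. C8-O2 is 1.22 Å in the starting form, 1.20 Å at the top of the barrier and 1.21 Å in the final form. At the top of the barrier the angle sum at N7 comes to about 360°; it is 360° in the starting form and 359° in the final form.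

B: Read the turn against C1 and C4, the neighbours of N7 apart from C8. In the starting form the dihedral angle O2-C8-N7-C1 is about 180°, at the top of the barrier 92°, in the final form about 10°. The dihedral angle O2-C8-N7-C4 reads -100° at the top of the barrier, against about -5° in the starting form and about 180° in the final form. Now follow H5 and O2. In the starting form the distance H5···O2 is 1.8 Å, at the top of the barrier 2.6 Å, in the final form 4.0 Å.

A: The potential aims to copy ωB97M-V in def2-TZVPD.

B: Look beyond the axis as well. The group joined through C3-C8 turns as well, and the group joined through N7-C4 turns as well. The tilt about N7-C4, counted from flat, goes from about 10° in the starting form to about 15° at the top of the barrier and to about 45° in the final form.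

A: Just one of the two paths over the top was followed.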